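The bonds to be made and broken carry the atom labels of the drawn reaction, `Clc1cccc([C:6]([CH:1]=[C:2]=[O:8])=[O:4])c1.[CH2:9]=[O:3]>>Clc1cccc([C:6]2=[CH:1][C:2](=[O:8])[O:3][CH2:9][O:4]2)c1`. The step drawn here, read from left to right, is a [4+2] cycloaddition of an alpha-oxoketene with a carbonyl compound to a 1,3-dioxin-4-one. The left side holds two molecules. The alpha-oxoketene `Clc1cccc([C:6]([CH:1]=[C:2]=[O:8])=[O:4])c1` has a ketone carbonyl, with C6 double-bonded to O4, joined through C1 to the ketene carbon C2, which is double-bonded to both C1 and O8. Its partner is formaldehyde, `[CH2:9]=[O:3]`, with C9 double-bonded to O3. The right side holds one molecule, `Clc1cccc([C:6]2=[CH:1][C:2](=[O:8])[O:3][CH2:9][O:4]2)c1`. Two bonds form: O4-C9 joins the ketone oxygen to the formaldehyde carbon, and C2-O3 joins the ketene carbon to the formaldehyde oxygen. No bond breaks outright. O4-C6 drops to a single bond, C1-C2 drops to a single bond, and C9-O3 drops to a single bond, while C6-C1 rises to a double bond. The ring of the product has six members, four of them carbon and two oxygen. The meta-chlorophenyl group sits on C6, C1 carries one hydrogen, and C9 carries two hydrogens. With O3 attached, C2 and O8 belong to an ester group, and C9 is a methylene group between two oxygen atoms. A single level serves throughout, B3LYP-D3(BJ)/def2-SVP in the gas phase, for geometries and harmonic frequencies too; for both reaction energies the reactant side's energy is taken off the product side's: a difference between the separate, relaxed molecules of the two sides; the class is one in which two molecules become one; 298.15 K, every species an ideal gas at 1 atm. For this step the calculation gives a reaction energy of -36.6 kcal/mol in electronic energy and of -17.3 kcal/mol in free energy: its correction is +19.3 kcal/mol. Two molecules end as one, so free motion has turned into vibration: the entropy term alone comes to +14.7 kcal/mol; zero-point energy and thermal enthalpy make up the other +4.6 kcal/mol of the correction. Over all 22,021 computed steps in which two molecules become one, whatever their class, none larger than 28 non-hydrogen atoms, the corrections have their median at +18.1 kcal/mol; +16.1 kcal/mol to +19.7 kcal/mol holds four in five; without a class to go by, the estimate is the electronic reaction energy plus 18.1 kcal/mol, give or take 2.0 kcal/mol. That count is mostly of cycloadditions, though, and a whole class of any kind can lie outside its margin, often at about 15 kcal/mol. In this one class 473 steps are counted: median correction +19.7 kcal/mol, four fifths of them between +18.8 kcal/mol and +20.5 kcal/mol; the step told here stands inside that range. With the class known, add 19.7 kcal/mol to a further step's electronic reaction energy to get the one in free energy, with a margin of 0.9 kcal/mol (how far that range reaches from its median); neither margin says how accurate a reaction energy is at this level: each measures the spread of the correction. For this step the coarser estimate is -18.5 kcal/mol, the computed value -17.3 kcal/mol: 1.2 kcal/mol away, inside the coarser rule's margin of 2.0 kcal/mol. With the class's median instead, -36.6 kcal/mol plus 19.7 kcal/mol makes -16.9 kcal/mol, 0.4 kcal/mol away from the computed -17.3 kcal/mol, inside the class's margin of 0.9 kcal/mol; the nearer estimate is the class's.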